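How close can somebody come to this transition state with only the structures in hand?

Let us begin with what the forecaster could see, and what not. It could see the drawn structures, the bonds that change, the level and the medium. It could see no number from the calculation. Here is the step as drawn: `[CH2:6]=[N+:5]=[N-:8].CC(C)(C)[C:3]1=[CH:9]CCC1>>CC(C)(C)[C@:3]12CCC[C@H:9]1[CH2:6][N:5]=[N:8]2`.

The step drawn here, read from left to right, is a 1,3-dipolar cycloaddition of a diazo compound to an alkene.

Partner A is `[CH2:6]=[N+:5]=[N-:8]`, which bears N5, C6 and N8, and partner B is `CC(C)(C)[C:3]1=[CH:9]CCC1`, which bears C3 and C9.

Read the drawing slowly. C3 carries the tert-butyl group and lies in a five-membered ring, and C9 is its neighbour across the double bond. Two bonds form, C6-C9 and N8-C3. C9-C3 drops to a single bond, and so does C6-N5. The product is fused: a second five-membered ring shares C3 and C9 with the first.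

Now follow the forecaster's thinking. The forecaster reasoned that the diazo carbon C6 would be the nucleophilic end of the dipole. The forecaster judged the alkene to be an ordinary double bond carrying only alkyl groups. It thought the main contact would therefore fall between C6 and the alkene, and it expected the bond to C9 to be ahead of the bond to C3. It reasoned that the tert-butyl group would shield C3, so that the nitrogen end should approach from farther out. It expected the C6-C9 distance to be clearly the shorter of the two. For the barrier, the forecaster argued that the dipole must bend and that both partners must lose some pi bonding before the new bonds pay back. It thought the tert-butyl group beside a forming bond would add to that cost, while alkyl donation should help only modestly. The forecaster concluded that both forming bonds would stay long and that the transition state would be early.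

Now to the calculation, one item at a time. Take the carbon end of the dipole: the optimised saddle point has a C6-C9 distance of 2.25 Å at the transition state.

The forecast of 2.20 Å for C6-C9 proved 0.05 Å too short, which counts as a hit.

At the nitrogen end the same structure has an N8-C3 distance of 2.37 Å.

The forecast of 2.50 Å for N8-C3 proved 0.13 Å too long, which counts as a hit.

For scale, the path ends with a C6-C9 distance of 1.54 Å at the product end of the path and an N8-C3 distance of 1.50 Å.

How far have the new bonds come? To measure that, the bond orders are of Wiberg's kind, in the IAO basis and the charges are IAO charges, at B3LYP-D3(BJ)/def2-SVP. The saddle point has C6-C9 with a bond order of 0.34 at the transition state and N8-C3 with a bond order of 0.26. Around them stand C6-N5 with a bond order of 1.31, C9-C3 with a bond order of 1.54 and N5-N8 with a bond order of 2.27. Counted as a share of the road, C6-C9 has covered 34% of the way to its product bond order, and N8-C3 has covered 27% of the way to its product bond order. The two forming bonds have made 31% of their change in bond order on average.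

The blind forecast that the transition state would be early holds: the saddle point is early.

Along the path the bonds change in one stage.

Now the energies. Here the level is ωB97M-V/def2-TZVP//B3LYP-D3(BJ)/def2-SVP in the gas phase, energies are told in electronic energy and a barrier is measured from the separated molecules, save where something else is named. To reach the saddle point, partner A takes on an electronic distortion energy of partner A of 18.7 kcal/mol at B3LYP-D3(BJ)/def2-SVP in the gas phase. Partner B takes on an electronic distortion energy of partner B of 8.8 kcal/mol at B3LYP-D3(BJ)/def2-SVP in the gas phase. The contact of the two then brings an electronic interaction energy of -14.0 kcal/mol between the two distorted partners at the transition state at B3LYP-D3(BJ)/def2-SVP in the gas phase. Across the whole step the calculation has a -41.6 kcal/mol reaction energy in electronic energy between the separate, relaxed molecules of the two sides at ωB97M-V/def2-TZVP//B3LYP-D3(BJ)/def2-SVP in the gas phase.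

And the height of the pass? Level after level on the same structures (the saddle point and the minima on both sides, from B3LYP-D3(BJ)/def2-SVP), the barrier in electronic energy above the separated molecules in the gas phase reads 13.4 kcal/mol at B3LYP-D3(BJ)/def2-SVP, 12.0 kcal/mol at B3LYP-D3(BJ)/6-31G(d), 19.2 kcal/mol at M06-2X/def2-TZVP, 16.8 kcal/mol at ωB97X-D/def2-SVP and 17.6 kcal/mol at ωB97M-V/def2-TZVP.

The blind forecast of 21.0 kcal/mol for the barrier in electronic energy above the separated molecules at ωB97M-V/def2-TZVP//B3LYP-D3(BJ)/def2-SVP in the gas phase proved 3.4 kcal/mol too high.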